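The structures as drawn are `COc1c(C)[nH]c2ccc3c(c2c1=O)[C@@H]1CC[C@H]([OH:5])[C@@]3(c2ccccc2)O1.CN(C)c1cc[n+:1]([C:9](C)=O)cc1.CC(=O)[O-:4]>>COc1c(C)[nH]c2ccc3c(c2c1=O)[C@@H]1CC[C@H]([O:5][C:9](C)=O)[C@@]3(c2ccccc2)O1.CC(=O)[OH:4].CN(C)c1cc[n:1]cc1`. In the substrate, O5 and H5 form a hydroxyl group on a ring methine carbon. The neighbours of that carbon are a methylene group and a fully substituted carbon bearing a phenyl group and the ring oxygen. In the acetyl dimethylaminopyridinium, C9 is the acetyl carbon: it carries a methyl group and the carbonyl oxygen and is bonded to N1. That ring nitrogen bears the formal positive charge, and a dimethylamino group stands para to N1. O4 is an oxygen of the acetate, which bears the formal negative charge.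

What happens here is an acyl transfer from an acyl pyridinium ion to an alcohol, with a carboxylate taking the proton. O5-C9 and H5-O4 are new bonds, while C9-N1 and O5-H5 break. In the products, O5 carries the acetyl group, O4 carries the former H5 in acetic acid, and N1 is a neutral ring nitrogen. How close is O5 to C9 in the transition structure? How much of C9-N1 remains there, and where does H5 stand between O5 and O4? What is the barrier, and where does the step finish?

The computed structure has lengths of 1.92 Å for O5-C9 and 1.24 Å for H5-O4 and 1.53 Å for C9-N1 and 1.18 Å for O5-H5 at the saddle. For the breaking bonds, the reference values are C9-N1 measuring 1.45 Å at the path's start and O5-H5 measuring 1.00 Å at the reactant end of the path. For the forming bonds, the reference values are O5-C9 measuring 1.37 Å at the path's end and H5-O4 measuring 0.98 Å at the path's end.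

The lengths alone leave the electronic description of these bonds open. Here the Wiberg bond orders come from GFN2-xTB. On the forming side, the saddle point carries a bond order of 0.35 for O5-C9 at the saddle and a bond order of 0.38 for H5-O4. On the breaking side, it carries a bond order of 0.82 for C9-N1 and a bond order of 0.45 for O5-H5.

The energy of the step remains to be stated. The source of both energies and geometries is a neural network potential, OrbMol v2. The potential imitates ωB97M-V/def2-TZVPD. Every electronic energy carries a correction from a small network taught on related steps at the potential's target DFT level. For the energies, barriers count from the minimum on the reactant side, as gas-phase electronic energy; in that minimum the molecules form a single complex. The calculation finds a 10.9 kcal/mol barrier for this step. The step closes with a reaction energy of -12.7 kcal/mol between the path's two minima, where the products lie together as one complex. A single arrangement and conformer of the partners was followed, and a lower one may exist. Electronic energies hold no zero-point energy, and a hydrogen moves in this step. At the end of this path the pyridine has left the carbon; a shallow tetrahedral adduct on the way is not ruled out at the reference level.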